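From the structures alone, how close can one get to the barrier of this ring closure and to the lengths of its changing bonds?

Let us go through it slowly. The forecaster could see the structures, the bonds that change, the level, the medium and what was asked; it could see no number of the calculation. The reaction it saw was this: `c1c(cccc1)[C@H]1N(C(=O)[C@@H]2C[N:3](CCC[CH2:4][Br:2])C[C@]32c2ccc(cc2CCC3)Br)CC[C@H](C1)c1ccccc1>>[CH2:4]1[N+:3]2(CCC1)C[C@@]1([C@H](C(=O)N3CC[C@@H](c4ccccc4)C[C@H]3c3ccccc3)C2)CCCc2cc(Br)ccc21.[Br-:2]`. As drawn, the step is a cyclisation in which an amine drives out bromide from its own chain.

Read the drawing from left to right. In the reactant, N3 is a ring nitrogen bearing a chain of four carbons. C4 stands at the tip of that chain and carries Br2. The other bromine, on the benzene ring, has no label and takes no part in the change. N3-C4 forms and C4-Br2 breaks. The product has a new five-membered ring with a formal positive charge on its nitrogen, beside a separate bromide anion.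

Now the forecaster's reasoning. The forecaster reasoned that a neutral amine and a neutral alkyl halide would turn into a cation and an anion. It expected this separation of charge to be costly in the gas phase. The forecaster pictured a transition state with considerable ionic character. It reasoned that bromide would gain stabilisation only by staying close to the ammonium centre. So the forecaster expected C4-Br2 to be strongly stretched there. The forecaster expected N3-C4 to be well formed at that point but clearly longer than the final bond. The forecaster thought a fairly basic nitrogen and a good leaving group should lower the barrier. It assumed the tether would remove most of the entropy cost. Against this, the forecaster expected the tether to force the attack angle somewhat away from linear. From all this the forecaster guessed one figure for the barrier and one length for each bond.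

Now to the calculation. The source of energies and structures is a neural network potential named OrbMol v2. The scale is gas-phase free energy (298 K, 1 atm, low modes treated after Grimme), from the path's first minimum.

Set the two sides of the step next to each other: they show a reaction energy that comes to -0.1 kcal/mol from start to end of the path, the products staying together as an ion pair. The ring closure has a 24.1 kcal/mol barrier. The blind guess of 25.0 kcal/mol for the barrier proved 0.9 kcal/mol too high. One initial conformer stands behind the barrier.

Wiberg bond orders come from GFN2-xTB. Here the calculation assigns a bond order of 0.35 for N3-C4 in the transition structure and a bond order of 0.53 for C4-Br2.

What about the distances? For the nitrogen and its target carbon, the calculation sets N3-C4 measuring 1.51 Å at the path's product end beside N3-C4 of length 2.02 Å at the transition state. The guess of 2.05 Å for N3-C4 turned out 0.03 Å too long. For the bond to bromide, the computed geometries show C4-Br2 measuring 1.95 Å at the path's reactant end and C4-Br2 measuring 2.51 Å at the saddle point. The forecast of 2.58 Å for C4-Br2 turned out 0.07 Å too long. The potential approximates ωB97M-V in def2-TZVPD.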